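What sits at the reacting atoms of `C[C@@H:9](C[C:7](O)=[CH2:8])[C:4](=O)O>>C[C@H:9]1C[C@@:7]1(O)[CH2:8][C:4](=O)O`? C7 and C8 form an enol: C7 bears a hydroxyl group, and C8 is a terminal methylene carbon joined to C7 by the double bond. C9 bears a hydrogen, a methyl group and the carboxyl group, whose carbon is C4. C4 carries the carbonyl oxygen and a hydroxyl group of its own. One unlabelled methylene carbon links C7 to C9, and none of its bonds changes in this step. The whole is an open chain, with no ring anywhere in the reactant, and C9 is its one stereocentre as drawn. Steps of two public data sets, computed anew, with the same pattern of forming, breaking and order-changing bonds between the same elements make up its class.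

Which bonds change? Two bonds form, C9-C7 and C4-C8, and one breaks, C9-C4. C7-C8 drops to a single bond. The carboxyl carbon C4 stands on C9 in the reactant and on C8 in the product. Every hydrogen stays on the atom that bears it in the reactant, the hydroxyl group stays on C7, and the methyl group stays on C9.

What shape do the reacting atoms take between the two structures? At the saddle point C9, C7, C8 and C4, the reacting atoms, form a ring of four atoms.

What is new in `C[C@H:9]1C[C@@:7]1(O)[CH2:8][C:4](=O)O`? A three-membered carbon ring is new, closed by C9-C7 across the unlabelled methylene carbon. C7 now bears the hydroxyl group and C8 beside its two ring bonds, and it is a stereocentre as drawn. C8 is now a methylene carbon that bears the carboxyl group.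

Gas phase, electronic energies, barriers from the minimum at the reactant end of the path; the geometries come from B3LYP-D3(BJ)/def2-SVP. Between M06-2X/def2-TZVP and ωB97M-V/def2-TZVP this step's barrier moves by -0.4 kcal/mol: from 73.4 kcal/mol to 73.0 kcal/mol. The class's own record, 256 steps computed alike: a median move of +0.8 kcal/mol, eight of ten from -0.4 kcal/mol to +2.1 kcal/mol: this step lies at the lower edge of that span. In eight of ten or more of these steps the class's median, added to the barrier at M06-2X/def2-TZVP, gave the barrier at ωB97M-V/def2-TZVP to within 1.3 kcal/mol: on a next step of the class computed alike allow for that much. For this step the sum is 74.2 kcal/mol and the barrier at ωB97M-V/def2-TZVP 73.0 kcal/mol: 1.2 kcal/mol apart, within the allowance; without the median added the miss is 0.4 kcal/mol; this step is itself among the 256 steps counted.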